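Groups first, as drawn in `C/[CH:2]=[CH:3]/N.[H]/[N:7]=[C:9](\C)N>>C[C@@:9]1(N)[NH:7][C@H:2](C)[C@H:3]1N`: an amino group sits on C3 and a methyl group on C2, each of these carbons also has one hydrogen, C9 carries a methyl group and an amino group, and N7 carries one hydrogen. A carbon-carbon bond forms, a carbon-nitrogen bond forms, a carbon-carbon double bond becomes a single bond and a carbon-nitrogen double bond becomes a single bond: this pattern the step shares with the other members of its class, steps that start from two molecules, all from a public data set, all recomputed alike. In the steps of one class the same bonds change and the same ones share an atom; the members have at most 10 non-hydrogen atoms. One molecule is a small enamine, a propene chain with its amino group on the end carbon C3 and its double bond drawn trans. The other is acetamidine, in which C9 has a double bond to N7 and a single bond to its other nitrogen. C9-C3 forms, which joins the amidine carbon to the carbon bearing the amino group. N7-C2 forms, which joins the imine nitrogen to the carbon bearing the methyl group. C3-C2 drops to a single bond, and C9-N7 drops to a single bond. At the saddle point the reacting atoms form a ring of four atoms. The product has a new four-membered ring, an azetidine, made of C9, N7, C2 and C3. C9, C2 and C3 are stereocentres as drawn, C9 now has four single bonds, and N7 is a ring nitrogen bonded to two carbons. Gas phase, electronic energies, barriers from the separated molecules; the geometries come from B3LYP-D3(BJ)/def2-SVP. Between B3LYP-D3(BJ)/def2-SVP and ωB97M-V/def2-TZVP this step's barrier moves by +3.3 kcal/mol: from 63.2 kcal/mol to 66.5 kcal/mol. The class's own record, 85 steps computed alike: a median move of +2.7 kcal/mol, eight of ten from +1.2 kcal/mol to +4.6 kcal/mol: this step lies inside that span. For a next step computed alike expect the barrier at ωB97M-V/def2-TZVP within 1.9 kcal/mol of its barrier at B3LYP-D3(BJ)/def2-SVP plus the class's median: it held in eight of ten or more of these steps. Two distances for this step: 3.3 kcal/mol between its barriers at B3LYP-D3(BJ)/def2-SVP and at ωB97M-V/def2-TZVP as they stand, 0.6 kcal/mol once the median is added (65.9 kcal/mol): the latter is within the allowance. The 85 steps counted include this step.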